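Take this step as you find it drawn: `CC(C)(C)OC(=O)[CH:3]=[N+:6]=[N-:7].Br[C:5]#[CH:9]>>CC(C)(C)OC(=O)[C@@H:3]1[N:6]=[N:7][C:5](Br)=[CH:9]1`. As drawn, from left to right, this step is a 1,3-dipolar cycloaddition of a diazo compound to an alkyne. Which bonds have to be made, and which have to go? Two bonds form. C3-C9 joins the diazo carbon to the alkyne carbon that bears hydrogen, and N7-C5 joins the terminal nitrogen to the alkyne carbon that bears bromine. No pair of atoms bonded on the left stands apart on the right. What happens to the multiple bonds? C3-N6 drops to a single bond, and C9-C5, a triple bond on the left, drops to a double bond. Now, what are the molecules? The first reactant, `CC(C)(C)OC(=O)[CH:3]=[N+:6]=[N-:7]`, is a diazo compound: C3 carries one hydrogen and a tert-butyl ester group, N6 has a formal positive charge and N7 a formal negative one. The second reactant, `[CH:9]#[C:5]Br`, is bromoacetylene, the smallest alkyne that can carry a bromine, and you find that bromine on C5 and a hydrogen on C9. And on the right? You have one molecule, `CC(C)(C)OC(=O)[C@H:3]1[CH:9]=[C:5](Br)[N:7]=[N:6]1`, with a ring of five atoms and neither formal charge left. Look at C3 there: it is a stereocentre, and the drawing gives it one configuration. The geometries, the harmonic frequencies and the energies all come from one level, B3LYP-D3(BJ)/def2-SVP in the gas phase; for both reaction energies the reactant side's energy is taken off the product side's: a difference between the separate, relaxed molecules of the two sides; throughout this class two molecules become one. The electronic reaction energy of this step, -49.5 kcal/mol, becomes -45.5 kcal/mol with zero-point energy: the correction amounts to +4.0 kcal/mol. Zero-point energy is what vibrations hold even at absolute zero; one molecule made from two has more vibrations than the two had together. Whatever the class, over 22,029 computed steps in which two molecules become one, the largest with 28 non-hydrogen atoms, the median of the corrections is +4.5 kcal/mol and four in five fall between +3.4 kcal/mol and +5.6 kcal/mol; a step of an unknown class can go by this: add 4.5 kcal/mol to its electronic reaction energy, give or take 1.1 kcal/mol. That margin comes from the classes counted, most of them cycloadditions, and holds less often outside them. In this class by itself 479 steps are counted: a median correction of +4.5 kcal/mol, with four in five from +3.7 kcal/mol to +5.4 kcal/mol; this step's own correction lies inside that range. The class's rule gives a further step's reaction energy with zero-point energy as its electronic reaction energy plus 4.5 kcal/mol, give or take 0.9 kcal/mol, that range's farthest reach from its median; neither margin says how accurate a reaction energy is at this level: each measures the spread of the correction. On this step the coarser rule gives -45.0 kcal/mol against -45.5 kcal/mol computed: 0.5 kcal/mol apart, inside the coarser rule's margin of 1.1 kcal/mol. The class's rule on this step: -49.5 kcal/mol plus 4.5 kcal/mol gives -45.0 kcal/mol, 0.5 kcal/mol from the computed -45.5 kcal/mol, inside the class's margin of 0.9 kcal/mol; the two estimates are equally close.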